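The problem as set concerns the fragmentation `[H]/N=[C:5](C)\[C:1](C)=[CH:4]/[O:9]C>>[H]/N=[C:5](\C)[O:9]C.C[C:1]#[CH:4]`, in which one molecule gives two. How high is the barrier above the reactant, and where between the two sides does the transition state stand? Bond orders (Wiberg, IAO basis) and IAO charges are ours, at B3LYP-D3(BJ)/def2-SVP on the geometries of the RGD1 data set. The saddle point and the energies are that set's own: electronic energies at B3LYP-D3/TZVP in the gas phase, each side as the set optimised it, each molecule on its own. The set assigned the saddle point to this reaction with a trained classifier, and it reports no path followed from it at a DFT level.

The drawn structures fix the bookkeeping. In the reactant `[H]/N=[C:5](C)\[C:1](C)=[CH:4]/[O:9]C` the imine carbon C5 is bonded to C1, and the methoxy oxygen O9 is bonded to C4. In the products O9 is bonded to C5. C5-O9 forms, while C5-C1 breaks and C4-O9 breaks. The reacting atoms C5, C1, C4 and O9 form a ring of four atoms at the transition state.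

The forecaster reasoned that a four-centre exchange would be costly, since it breaks a strong carbon-carbon bond and a strong vinyl ether bond. It thought that lone pairs on O9 and an electrophilic C5 would ease the oxygen transfer somewhat. Both bonds to oxygen were expected to be partial in so tight a ring. The forecaster argued that C4-O9 should be clearly stretched, and that C5-O9 should be advanced though longer than a normal single bond.

For the geometry, the optimised saddle point has C5-O9 at 1.63 Å and C5-C1 at 1.83 Å and C4-O9 at 1.91 Å at the transition state. On the new bond to oxygen: the forecast of 1.65 Å for C5-O9 was 0.02 Å too long, which counts as a hit. The forecast of 1.95 Å for C4-O9 was 0.04 Å too long, which counts as a hit. How far each bond has changed is a matter of bond orders: the three forming and breaking bonds have made 58% of their change in bond order on average, and the transition state is central. Among the breaking bonds, at the transition state, C4-O9 is further along than C5-C1.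

On the energy side, the calculation finds a barrier above the reactant that comes to 88.6 kcal/mol. As to that height, the blind forecast of 95.0 kcal/mol for the barrier was 6.4 kcal/mol too high. The two sides are separated by a 26.5 kcal/mol reaction energy. The back reaction has a reverse barrier above the separate products that comes to 62.1 kcal/mol.

Answer: a barrier of 88.6 kcal/mol above the reactant at B3LYP-D3/TZVP; a central transition state.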